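`CC(=O)c1ccc([C@H:8]2[CH:3]=[CH:4][CH2:7][O:1][S@:2]2=O)cc1>>CC(=O)c1ccc(/[CH:8]=[CH:3]/[CH:4]=[CH2:7])cc1.O=[S:2]=[O:1]`

`O=[S@@:2]1[O:1][CH2:7][CH:4]=[CH:3][C@@H:8]1c1c(F)c(F)c(F)c(F)c1F>>O=[S:2]=[O:1].Fc1c(F)c(F)c(/[CH:8]=[CH:3]/[CH:4]=[CH2:7])c(F)c1F`

Read from left to right, both reactions drawn here are of one class: each is a retro-hetero-Diels-Alder loss of sulfur dioxide from a sultine to a diene.

The ring is the same in both reactions: six atoms, running C8, C3, C4, C7, O1, S2 and back to C8. C3 and C4 share the ring's carbon-carbon double bond, C7 is a methylene carbon, O1 links C7 to S2, and S2 carries a second oxygen outside the ring through a double bond. C8 bears one hydrogen and the aryl group. In the 4-acetylphenyl member and the pentafluorophenyl member alike, two bonds break: C8-S2 and C7-O1. In the same step, C8-C3 rises to a double bond, C4-C7 rises to a double bond, O1-S2 rises to a double bond, and C3-C4 drops to a single bond. S2 leaves with its two oxygens as sulfur dioxide, the same small product in both reactions. The four carbons C8, C3, C4 and C7 remain as a chain, the diene, drawn trans about C8-C3 and ending in a methylene group at C7. The one group that is changed is the aryl group on C8. In the 4-acetylphenyl member it is a benzene ring with an acetyl group para to C8. In the pentafluorophenyl member it is a benzene ring with fluorine on all five remaining ring carbons. Either group sits directly on an atom of a breaking bond, and it stays on C8 in the diene.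

The level and the medium stay the same throughout: B3LYP-D3(BJ)/def2-SVP, in the gas phase; either member's barrier starts from the reactant at its lowest located minimum; a gap is called only where it is larger than 1.0 kcal/mol; both kinds of energy are computed on one set of geometries, optimised at B3LYP-D3(BJ)/def2-SVP, with the harmonic frequencies from there; the free energies are for 298.15 K, each molecule taken as an ideal gas at 1 atm.

In electronic energy the barrier is 18.1 kcal/mol for the 4-acetylphenyl member and 17.3 kcal/mol for the pentafluorophenyl member, a gap of 0.8 kcal/mol: too close to call.

In free energy one finds a barrier of 15.9 kcal/mol for the 4-acetylphenyl member and of 14.7 kcal/mol for the pentafluorophenyl member; between the two lies a gap of 1.2 kcal/mol, the pentafluorophenyl member being the lower.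

Going from electronic energy to free energy, the barrier of the 4-acetylphenyl member moves by -2.2 kcal/mol, that of the pentafluorophenyl member by -2.6 kcal/mol; the pentafluorophenyl member's barrier less the 4-acetylphenyl member's makes a gap of -0.8 kcal/mol before the change and of -1.2 kcal/mol after, a move of 0.4 kcal/mol.

For the 240 pairs counted in this class, which 221 reactions make up, the sizes of the moves have these medians: 2.0 kcal/mol for a barrier, 0.3 kcal/mol for a gap; for eight of ten gaps the move is 0.6 kcal/mol or less; the order that is called in electronic energy, in 117 pairs, stands in free energy in 109, is turned round in none and is too close to call in 8; the count takes in this pair too.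

With a further pair of the class in view, the estimate of the gap in free energy is the gap in electronic energy, to within 0.6 kcal/mol in eight cases of ten; the barriers themselves move at least twice as far: 2.0 kcal/mol in the median against 0.3 kcal/mol; how true the harmonic treatment is lies outside these numbers.

Worked on this pair: a move of 0.4 kcal/mol, within the allowance of 0.6 kcal/mol; the order of the two is too close to call in electronic energy and called in free energy, with the pentafluorophenyl member the lower.

How often such an estimate holds was counted on some computed cases of the class; for further cases it may hold less often.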